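Start with what the drawings alone allow. The nucleophile is `C[C:1](=O)[O-:4]`: O4 carries the formal negative charge and is bonded to C1, which also bears a methyl group and a doubly bonded oxygen. The other molecule is `COC(=O)[CH2:9][Br:7]`: C9 is a methylene carbon that holds the bromine Br7 and sits next to the carbonyl carbon of a methyl ester group. The products are `COC(=O)[CH2:9][O:4][C:1](C)=O` and `[Br-:7]`. Reading one side against the other, O4-C9 forms and C9-Br7 breaks, and the negative charge passes from an oxygen to a bromide.

That is all the drawings settle, and a sceptic has a list of things still open. How high is the climb? Where on the path does the transition state lie? Do the two bonds at C9 change in one go, or is there a pause between them? None of this can be read from a line formula, so each question has to wait for its number.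

Two conventions have to be fixed. On the energies, what follows is electronic energy at B3LYP-D3(BJ)/ma-def2-SVP (with p functions on hydrogen) in a conductor-like polarizable continuum model of acetonitrile wherever nothing else is named, with each barrier counted from the complex of the two partners; the geometries were optimised in that medium too. On the bonds, bond orders are Wiberg bond orders in the IAO basis.

Now walk the path from the reactant end. The thing to look at on the way up is C9 and its two partners, the incoming oxygen on one hand and the bromine on the other. In the calculation, at 23% of the stretch of the path in which the bonds change the electronic energy at B3LYP-D3(BJ)/ma-def2-SVP (with p functions on hydrogen) in a conductor-like polarizable continuum model of acetonitrile is 6.4 kcal/mol above the complex of the two partners, with O4-C9 at 2.27 Å (bond order 0.16), C9-Br7 at 2.25 Å (0.71).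

What has to be known next is where the top is. According to the computed path, the transition state lies at 38% of the stretch of the path in which the bonds change. How is that position to be judged? Here judged by how far the bond changes have come, the transition state is early. The height at that place comes out as an 8.1 kcal/mol barrier in electronic energy above the complex of the two partners at B3LYP-D3(BJ)/ma-def2-SVP (with p functions on hydrogen) in a conductor-like polarizable continuum model of acetonitrile. One functional is one opinion, and a second one on the same geometries yields a 12.1 kcal/mol barrier in electronic energy above the complex of the two partners at ωB97M-V/def2-TZVP//B3LYP-D3(BJ)/ma-def2-SVP (with p functions on hydrogen) in a conductor-like polarizable continuum model of acetonitrile.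

Then the question of the pause. For the shape of the change, along the path the bonds change in one stage. Each bond also has its own midpoint: C9-Br7 is half changed at 43% of the stretch of the path in which the bonds change, and O4-C9 is half changed at 54% of that stretch.

The remaining thing to check is the product end, where the same two distances at C9 and the energy are again what to look at. Near the end of the computed path, at 95% of the stretch of the path in which the bonds change the electronic energy at B3LYP-D3(BJ)/ma-def2-SVP (with p functions on hydrogen) in a conductor-like polarizable continuum model of acetonitrile is 15.1 kcal/mol below the complex of the two partners, with O4-C9 at 1.48 Å (bond order 0.86), C9-Br7 at 2.92 Å (0.04).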